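`[CH2:2]=[N+:5]=[N-:4].c1coc([C:1]#[CH:7])n1>>c1coc([C:1]2=[CH:7][CH2:2][N:5]=[N:4]2)n1`

`CN(C)C(=O)[CH:2]=[N+:5]=[N-:4].c1coc([C:1]#[CH:7])n1>>CN(C)C(=O)[C@@H:2]1[N:5]=[N:4][C:1](c2ncco2)=[CH:7]1`

Each of the two reactions drawn here, read from left to right, is a 1,3-dipolar cycloaddition of a diazo compound to an alkyne.

One group separates the two reactions: C2 of the diazo compound carries two hydrogens in the hydrogen member, and one hydrogen and a dimethylcarbamoyl group in the dimethylcarbamoyl member. That group is a carbonyl carbon bonded to a dimethylamino nitrogen. The diazo compound of the hydrogen member is diazomethane. In both diazo compounds the chain C2, N5, N4 is drawn with a positive formal charge on N5 and a negative one on N4. The alkyne is the same in both members: a five-membered oxazole ring, with one oxygen and one nitrogen, whose carbon between these two heteroatoms bears C1. C1 is triply bonded to C7, the terminal carbon with its hydrogen. In both members C2-C7 forms and N4-C1 forms. C2-N5 drops to a single bond, and C7-C1 drops to a double bond. The dimethylcarbamoyl group stands on C2, an atom that gains a bond. Each product is a neutral five-membered ring of C1, C7, C2, N5 and N4, with the oxazole ring on C1. In the product of the hydrogen member C2 is a methylene carbon. In the product of the dimethylcarbamoyl member C2 bears one hydrogen and the dimethylcarbamoyl group, and it is drawn as a single stereoisomer.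

At 1.0 kcal/mol or less a gap counts as too close to call; one set of geometries, from the gas phase, serves both media; the kind of energy and the level stay the same throughout: electronic energy, at B3LYP-D3(BJ)/def2-SVP; either member's barrier starts from the separated molecules.

In the gas phase the barrier is 10.7 kcal/mol for the hydrogen member and 13.2 kcal/mol for the dimethylcarbamoyl member; the gap is 2.5 kcal/mol, and the lower barrier is the hydrogen member's.

The barriers in a conductor-like polarizable continuum model of toluene are 10.4 kcal/mol for the hydrogen member and 14.4 kcal/mol for the dimethylcarbamoyl member; between the two lies a gap of 4.0 kcal/mol, the hydrogen member being the lower.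

Between the gas phase and the conductor-like model of toluene the two barriers move by -0.3 kcal/mol (the hydrogen member) and +1.2 kcal/mol (the dimethylcarbamoyl member); the dimethylcarbamoyl member's barrier less the hydrogen member's makes a gap of +2.5 kcal/mol before the change and of +4.0 kcal/mol after, a move of 1.5 kcal/mol.

For the 326 pairs counted in this class, which 312 reactions make up, 0.9 kcal/mol is the median size of a barrier's move and 0.3 kcal/mol that of a gap's; eight of ten gaps move by 0.7 kcal/mol or less; among the 225 pairs with a called gap in the gas phase the order is the same in the conductor-like model of toluene for 211, the other way round for none and too close to call for 14; this pair is one of those counted.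

Should a further pair of this class come up, what the gap is in the gas phase serves as the estimate in the conductor-like model of toluene, and eight of ten stay within 0.7 kcal/mol of that; a barrier by itself moves by 0.9 kcal/mol in the median, at least twice as far as a gap (0.3 kcal/mol); these numbers leave aside how near the continuum model comes to the truth.

For this pair the gap's move is 1.5 kcal/mol: beyond the 0.7 kcal/mol that covers eight cases of ten; the hydrogen member has the lower barrier in the gas phase and in the conductor-like model of toluene alike: the order holds.

How often such an estimate holds was counted on some computed cases of the class; for further cases it may hold less often.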